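Exam question: two reactions differ in one group; what does that change do to the barrier, and what differs between the two transition states?

The methoxy member is drawn as `COC(C)(C)[C:4]#[CH:5].C[S:8][OH:7]>>COC(C)(C)[C:4](=[CH2:5])[S@@:8](C)=[O:7]`, and the 3-chlorophenyl member as `CC(C)(c1cccc(Cl)c1)[C:4]#[CH:5].C[S:8][OH:7]>>CC(C)(c1cccc(Cl)c1)[C:4](=[CH2:5])[S@@:8](C)=[O:7]`. In both, the alkyne ends in C5, which carries a hydrogen, and C4, which is bonded to a carbon with two methyl groups. That carbon also holds the varied group: the methoxy group in one member, the 3-chlorophenyl group in the other. The partner is the same in both, `C[S:8][OH:7]`, with S8 bonded to a methyl group and to O7, and H7 on O7. The changed group stands on no reacting atom; it sits on the neighbour of C4, an atom that gains a bond. From the drawn products, C4-S8 forms, C5-H7 forms and O7-H7 breaks. Three questions are open. Does the exchange touch the barrier at all? Which of these three bonds differs at the transition state? And where does the step end?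

The energies come next. The setting, unless another is named: electronic energy, ωB97M-V/def2-TZVP//B3LYP-D3(BJ)/def2-SVP, the gas phase, with a barrier measured from the separated molecules. In the calculation, from the 3-chlorophenyl member to the methoxy member the barrier in electronic energy above the separated molecules at ωB97M-V/def2-TZVP//B3LYP-D3(BJ)/def2-SVP in the gas phase goes up by 1.4 kcal/mol, from 9.5 kcal/mol to 10.9 kcal/mol. Beside this stands a second computed comparison: the barrier in electronic energy above the separated molecules at B3LYP-D3(BJ)/def2-SVP in the gas phase for the 3-chlorophenyl member, 3.2 kcal/mol, is lower than that for the methoxy member, 4.5 kcal/mol.

Now the transition states, one member beside the other. Bond orders are Wiberg bond orders in the IAO basis, at B3LYP-D3(BJ)/def2-SVP. The group stands one carbon away from C4. The bond to ask about next is C4-S8. How long is it at each transition state? In the optimised structures, C4-S8 at the transition state of the methoxy member, 2.32 Å, is shorter than that bond at the transition state of the 3-chlorophenyl member, 2.37 Å.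

H7 then comes into view, travelling between O7 and C5. How far has it gone from the oxygen, and how near is it to the terminal carbon? For this hydrogen, O7-H7 at the transition state of the 3-chlorophenyl member, 1.15 Å, is longer than that bond at the transition state of the methoxy member, 1.09 Å, while C5-H7 at the transition state of the 3-chlorophenyl member, 1.46 Å, is shorter than that bond at the transition state of the methoxy member, 1.57 Å.

Which bond has come furthest within each member? Read by bond order, at the transition state of the methoxy member, C4-S8 is further along than C5-H7, and at the transition state of the methoxy member, O7-H7 is less advanced than C4-S8. O7-H7 and C5-H7 are about equally far along at the transition state of the methoxy member. Turning to the other member, at the transition state of the 3-chlorophenyl member, O7-H7 and C5-H7 are about equally far along.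

How much of the change has been made overall, and how evenly? The mean share of their change in bond order that the three forming and breaking bonds have made at the transition state of the methoxy member, 34%, is smaller than that at the transition state of the 3-chlorophenyl member, 41%, and the synchronicity at the transition state of the 3-chlorophenyl member, 0.93, is larger than that at the transition state of the methoxy member, 0.82. As for the position along the path, the transition state of the methoxy member is early, whereas the transition state of the 3-chlorophenyl member is central.

Where does the step end? Both drawn products carry S8 on C4, with S8 doubly bonded to O7 and a methylene end at C5. Here the reaction energy in electronic energy between the separate, relaxed molecules of the two sides at ωB97M-V/def2-TZVP//B3LYP-D3(BJ)/def2-SVP in the gas phase for the 3-chlorophenyl member, -30.9 kcal/mol, and that for the methoxy member, -31.7 kcal/mol, are about the same.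

Does the barrier go along with the O7-H7 distance at the transition state?

In this pair the lower barrier in electronic energy above the separated molecules at ωB97M-V/def2-TZVP//B3LYP-D3(BJ)/def2-SVP in the gas phase goes with the longer O7-H7 distance at the transition state.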